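A: The first thought came on seeing these two structures: `c1cc(-c2ncco2)c[c:3]([N+:2]#[C-:5])c1>>c1cc(-c2ncco2)c[c:3]([C:5]#[N:2])c1`.

A: The step drawn here, read from left to right, is a rearrangement of an isocyanide to a nitrile.

B: What can be read off the drawing alone?

A: On the left C3 of the benzene ring carries N2, and N2 carries the terminal carbon C5. On the right C3 carries C5, and C5 carries N2. So C3-C5 forms and C3-N2 breaks. The oxazolyl ring stands meta to C3 on both sides.

B: And what was the forecaster's picture of the motion?

A: The forecaster pictured the isocyano group swinging around on C3. The forecaster pictured C3, N2 and C5 all mutually close in a triangle.

B: What did that mean for the barrier?

A: The forecaster reasoned that the old bond would be largely severed and that the new one would be only partly established. In the forecaster's view that was what should fix the height of the barrier. The forecaster judged that the oxazolyl ring would act as a weak electron-withdrawing group from its meta seat. The forecaster reasoned that such a group should raise the barrier slightly against a bare phenyl ring, since the migrating carbon should carry some positive character.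

B: And the two bonds at the saddle point?

A: The forecaster expected C3-N2 to be stretched beyond a normal single bond. The forecaster expected C3-C5 to be still long and both bonds to be partial.

B: What overall look did that give the transition state?

A: The forecaster reasoned that the nitrile should be much more stable than the isocyanide. The forecaster pictured a nearly symmetric triangle and concluded that the transition state would be central.

B: Now the calculation. What kind of saddle point is there?

A: The calculation finds a single imaginary frequency of 397i cm-1, and the path runs in one stage.

B: Which bonds move in that mode?

A: C3-N2 makes up 80% of the stretching of the two forming and breaking bonds in the imaginary mode, and C3-C5 makes up 20% of the stretching of the two forming and breaking bonds in the imaginary mode.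

B: Then the energies. How are they counted?

A: Barriers are counted from the reactant at its lowest located minimum; unless something else is named they are given in electronic energy, in the gas phase, at ωB97M-V/def2-TZVP//B3LYP-D3(BJ)/def2-SVP. The step comes with a reaction energy in electronic energy between the separate, relaxed molecules of the two sides at ωB97M-V/def2-TZVP//B3LYP-D3(BJ)/def2-SVP in the gas phase that comes to -19.7 kcal/mol.

B: And how high is the climb?

A: The computed profile has a 37.2 kcal/mol barrier in electronic energy above the reactant at its lowest located minimum at ωB97M-V/def2-TZVP//B3LYP-D3(BJ)/def2-SVP in the gas phase. The blind forecast of 38.0 kcal/mol for the barrier in electronic energy above the reactant at its lowest located minimum at ωB97M-V/def2-TZVP//B3LYP-D3(BJ)/def2-SVP in the gas phase lies 0.8 kcal/mol over the calculated value and counts as a hit.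

B: Take the breaking bond next.

A: The path goes from a C3-N2 distance of 1.38 Å at the reactant end of the path to a C3-N2 distance of 1.78 Å at the transition state. The forecast of 1.80 Å for C3-N2 is 0.02 Å longer than the calculated value and counts as a hit.

B: And the forming bond?

A: Against a C3-C5 distance of 1.44 Å at the product end of the path, the optimised structure has a C3-C5 distance of 1.64 Å at the transition state. The forecast of 1.85 Å for C3-C5 is 0.21 Å longer than the calculated value.

B: How far have the two bonds come at that point?

A: By bond order is meant the Wiberg bond order in the IAO basis, by charge the IAO charge, at B3LYP-D3(BJ)/def2-SVP. The same geometry carries C3-C5 with a bond order of 0.68 at the transition state and C3-N2 with a bond order of 0.45. C3-C5 stands at 62% of its change in bond order, and C3-N2 stands at 59% of its change in bond order. The two forming and breaking bonds have made 61% of their change in bond order on average, with a synchronicity of 0.98 at the transition state. The blind forecast that the transition state would be central does not hold: the saddle point is late.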